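Which bonds change in the step `C=[CH:5][NH:9][CH:6](O)[CH:3]=C>>C=[C-:5]/[NH+:9]=[CH:6]/O.C=[CH2:3]`, what sits at the reacting atoms, and what barrier does the calculation give for it?

The bonds C5-H5 and C6-C3 have to be broken, and C3-H5 has to be made. What is called its class here: steps of two public data sets, computed anew, whose bonds form, break and change in order between the same elements and in the same pattern as this one's.

The reactant `C=[CH:5][NH:9][CH:6](O)[CH:3]=C` is one open chain with no ring. Read along its backbone, a methylene end is double-bonded to C5. C5 bears H5 and is singly bonded to N9. N9 bears one hydrogen and links C5 to C6. C6 bears a hydroxyl group and one hydrogen and is singly bonded to C3. C3 bears one hydrogen and is double-bonded to a second methylene end. N9 thus carries a vinyl group through C5, and C6 carries a second vinyl group through C3.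

C5 and C3 are not bonded to each other: N9 and C6 stand between them along the chain. H5 leaves C5 and goes to C3, and the same C3 is cut away from C6, taking its methylene end with it. C6-N9 rises to a double bond. The hydroxyl group on C6, the hydrogen on N9 and the two methylene ends hold no changing bond.

Two molecules come out of the step. One is ethene, `C=[CH2:3]`, in which C3 now bears the former H5. The other is `C=[C-:5]/[NH+:9]=[CH:6]/O`, whose new feature is the double bond C6-N9, with a formal positive charge on N9 and a formal negative charge on C5, which now bears no hydrogen.

Barriers from the minimum at the reactant end of the path, in electronic energy, in the gas phase, on geometries optimised at B3LYP-D3(BJ)/def2-SVP. This step's barrier reads 85.7 kcal/mol at M06-2X/def2-TZVP and 87.0 kcal/mol at ωB97M-V/def2-TZVP, a move by +1.3 kcal/mol. Among the 48 steps of its class computed alike the median move is +0.3 kcal/mol; between -0.4 kcal/mol and +1.1 kcal/mol lie eight of ten: this step lies over the upper end of that span. The class's median move, +0.3 kcal/mol, is small: what counts on a next step of this class computed alike is the allowance: the barrier at M06-2X/def2-TZVP with the median added came within 0.8 kcal/mol of the barrier at ωB97M-V/def2-TZVP in eight of ten or more of these steps. For this step the sum is 86.0 kcal/mol and the barrier at ωB97M-V/def2-TZVP 87.0 kcal/mol: 1.0 kcal/mol apart, outside the allowance; taken as it is, the barrier at M06-2X/def2-TZVP misses that at ωB97M-V/def2-TZVP by 1.3 kcal/mol; this step is one of the 48 steps counted.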